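Notes to self, written so I can reread this cold. The forecaster could see the structures, the bonds that change, the level and the medium; it could see no number from the calculation. Here is the step: `CC(=O)OC[C:4]1=[C:5](C)[N:3](C)[C:9](=[O:6])[C:1]1=[O:2]>>CC(=O)OC[C:4](/[C:5](C)=[N:3]/C)=[C:1]=[O:2].[C-:9]#[O+:6]`. The step drawn here, read from left to right, is a loss of carbon monoxide from a pyrrole-2,3-dione to an imidoylketene.

The ring has five atoms: C1, C4, C5, N3 and C9. C1 carries O2, C9 carries O6, and C9 sits between N3 and C1. C4 bears the acetoxymethyl arm, C5 a methyl group and N3 another methyl group. Both N3-C9 and C9-C1 break, so C9 leaves with O6 as carbon monoxide. In the open chain that remains, N3-C5 rises to a double bond, C1-C4 rises to a double bond and C4-C5 drops to a single bond; in the carbon monoxide, C9-O6 rises to a triple bond.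

The forecaster reasoned that both ring bonds would have to be largely broken before the new pi systems were established. It expected the barrier of this thermal step to come from that cost. The forecaster judged C9-C1 to be weak as a link between two carbonyl carbons, and it expected this bond to stretch the further of the two at the transition state. It reasoned that lone-pair donation from N3 into the carbonyl should stiffen N3-C9, and that this bond should stretch the less. The forecaster pictured a central transition state.

Now the calculation. Barriers are counted from the minimum at the reactant end of the path; unless something else is named they are given in free energy (harmonic, 1 M), in the gas phase, at ωB97M-V/def2-TZVP//B3LYP-D3(BJ)/def2-SVP. The two ends of the path are tied by a reaction energy in free energy (harmonic, 1 M) between the minima at the two ends of the path at ωB97M-V/def2-TZVP//B3LYP-D3(BJ)/def2-SVP in the gas phase that comes to 26.5 kcal/mol. The calculation gives a barrier of 43.2 kcal/mol in free energy (harmonic, 1 M) above the minimum at the reactant end of the path at ωB97M-V/def2-TZVP//B3LYP-D3(BJ)/def2-SVP in the gas phase. The blind forecast of 32.0 kcal/mol for the barrier in free energy (harmonic, 1 M) above the minimum at the reactant end of the path at ωB97M-V/def2-TZVP//B3LYP-D3(BJ)/def2-SVP in the gas phase was 11.2 kcal/mol too low.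

On to the shape of the path. The path runs in two stages through a single transition state, with no minimum between them. The optimised structures have N3-C9 measuring 1.39 Å at the reactant end of the path and N3-C9 measuring 2.14 Å at the transition state. The forecast of 1.72 Å for N3-C9 was 0.42 Å too short. For the bond to C1, the geometry has C9-C1 measuring 1.56 Å at the reactant end of the path and C9-C1 measuring 2.38 Å at the transition state. The forecast of 2.10 Å for C9-C1 was 0.28 Å too short.

Bond orders are Wiberg bond orders in the IAO basis and charges are IAO charges, at B3LYP-D3(BJ)/def2-SVP. What does the electronic structure look like at the saddle point? The breaking pair stands at a bond order of 0.29 for N3-C9 at the transition state and a bond order of 0.18 for C9-C1. In the chain that remains, the transition state shows a bond order of 1.73 for N3-C5, a bond order of 1.50 for C1-C4 and a bond order of 1.09 for C4-C5. The two carbonyl ends have a bond order of 2.03 for C1-O2 and a bond order of 2.33 for C9-O6. The leaving carbon carries a charge of 0.38 e on C9 at the reactant end of the path and then a charge of 0.15 e on C9 at the transition state. The nitrogen carries a charge of -0.16 e on N3 at the reactant end of the path and then a charge of -0.24 e on N3 at the transition state.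

How far have the bonds come by this point? N3-C9 has covered 76% of the way to its product bond order, and C9-C1 has covered 79% of the way to its product bond order. On average the two breaking bonds stand at 78% of their change in bond order. The pair has a synchronicity of 0.98 at the transition state. The blind forecast that the transition state would be central does not hold: this is a late transition state.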